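`[CH:4]#[N+:2][NH-:8].CC[C:1](C)=[CH2:9]>>CC[C@:1]1(C)[CH:4]=[N:2][NH:8][CH2:9]1`

`[CH:4]#[N+:2][NH-:8].CC(C)[C:1](C)=[CH2:9]>>CC(C)[C@:1]1(C)[CH:4]=[N:2][NH:8][CH2:9]1`

The two reactions drawn here belong to one class: read from left to right, each is a 1,3-dipolar cycloaddition of a nitrile imine to an alkene.

The ethyl member and the isopropyl member share one nitrile imine: C4 carries one hydrogen and a triple bond to N2, and N2, with a formal positive charge, is joined to N8, which carries one hydrogen and a formal negative charge. Each alkene has a terminal methylene, C9, double-bonded to C1, and C1 also bears a methyl group. In both reactions two bonds form, C4-C1 and N8-C9. C1-C9 drops to a single bond, and C4-N2, drawn triple in the nitrile imine, is drawn double in the product; no bond breaks. The one group that is changed sits directly on C1, an atom that gains a bond: an ethyl group in the ethyl member, an isopropyl group in the isopropyl member. Each product is a neutral five-membered ring of C1, C4, N2, N8 and C9, with C1 a quaternary stereocentre bearing the methyl group and the changed group.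

At 1.0 kcal/mol or less a gap counts as too close to call; for either member a barrier is the height above the separated molecules; both levels are asked on one set of geometries, optimised at B3LYP-D3(BJ)/def2-SVP; electronic energy and the gas phase hold for every barrier here. The barriers at M06-2X/def2-TZVP are 13.1 kcal/mol for the ethyl member and 11.9 kcal/mol for the isopropyl member; the gap is 1.2 kcal/mol, and the lower barrier is the isopropyl member's. The ethyl member's barrier stands at 11.6 kcal/mol and the isopropyl member's at 10.7 kcal/mol at ωB97M-V/def2-TZVP: the two lie 0.9 kcal/mol apart, too close to call. Between M06-2X/def2-TZVP and ωB97M-V/def2-TZVP the two barriers move by -1.5 kcal/mol (the ethyl member) and -1.2 kcal/mol (the isopropyl member); taken as the isopropyl member's barrier less the ethyl member's, the gap is -1.2 kcal/mol at M06-2X/def2-TZVP and -0.9 kcal/mol at ωB97M-V/def2-TZVP, a move of 0.3 kcal/mol. Over 115 counted pairs, made of 134 reactions of this class, by size, the median move is 1.4 kcal/mol for a barrier and 0.2 kcal/mol for a gap, and eight gaps of ten move by 0.4 kcal/mol or less; 83 of the pairs have a gap that is called at M06-2X/def2-TZVP: at ωB97M-V/def2-TZVP the order is kept in 81 of these, turned round in none and too close to call in 2; the count holds this pair too. Should a further pair of this class come up, the estimate of the gap at ωB97M-V/def2-TZVP is the gap at M06-2X/def2-TZVP, to within 0.4 kcal/mol in eight cases of ten; a single barrier is another matter: its median move, 1.4 kcal/mol, is at least twice the gap's, 0.2 kcal/mol; these numbers leave aside how near either level comes to the truth. This pair's gap moves by 0.3 kcal/mol, within the 0.4 kcal/mol that eight of ten keep; and the order that is called at M06-2X/def2-TZVP cannot be called at ωB97M-V/def2-TZVP.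

How often such an estimate holds was counted on some computed cases of the class; for further cases it may hold less often.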